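Question: which bonds have to be made and broken in `C[C:8](=[O:3])[N-:5][N+:7]#[C:4]c1cccc(F)c1>>C[c:8]1[o:3][c:4](-c2cccc(F)c2)[n:7][n:5]1`, and what stands at the reacting atoms on each side?

The step drawn here, read from left to right, is a ring closure of an N-acyl nitrile imine to a 1,3,4-oxadiazole.

The bond to be made is C4-O3, and no bond is broken outright. The drawn orders of the neighbouring bonds change as well. C8-O3 drops to a single bond from the carbonyl double bond of the reactant. N5-C8 rises to a double bond from a single bond. C4-N7 drops to a double bond from a triple bond.

The reactant is an open chain that carries two formal charges, negative on N5 and positive on N7. C8 is the carbonyl carbon and bears O3, a methyl group and N5. N5 is bonded to N7. C4 stands at the end of the chain and bears a phenyl ring with a fluorine in the meta position. The product is an uncharged oxadiazole, a five-membered ring built from O3, C4, N7, N5 and C8. O3 has one neighbour in the reactant, C8, and two in the product, C8 and C4. C4 has two neighbours in the reactant, N7 and the phenyl carbon, and gains O3 as its third in the product.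

All energies are electronic energies in the gas phase; by reaction energy is meant the difference between the reactant and the product, each at its lowest located minimum; both levels are run on one set of geometries, from B3LYP-D3(BJ)/def2-SVP.

From B3LYP-D3(BJ)/def2-SVP to ωB97M-V/def2-TZVP this step's reaction energy goes from -33.6 kcal/mol to -42.6 kcal/mol; the shift is -9.0 kcal/mol.

In this class, with 134 steps counted, the median shift is -8.9 kcal/mol and eight of ten fall between -9.7 kcal/mol and -8.1 kcal/mol; this step, one of those counted, lies inside that span.

For a further step in this class, take 8.9 kcal/mol off its reaction energy at B3LYP-D3(BJ)/def2-SVP to estimate the one at ωB97M-V/def2-TZVP, usually to within 0.8 kcal/mol, as far as that span reaches from the median; the margin is on the shift between the two levels alone, not on how accurate either level is.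

Applied to this step, the rule turns -33.6 kcal/mol into -42.5 kcal/mol (less 8.9 kcal/mol); the calculation at ωB97M-V/def2-TZVP has -42.6 kcal/mol, a gap of 0.1 kcal/mol, inside the margin.

How often such an estimate holds was counted on some computed cases of the class; for further cases it may hold less often.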